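Which number do people mean when they quote "the barrier" of a step, given that one saddle point can carry several?

Good question, and one example will help us answer it, so let us start from the drawing: `N#CC(=O)[N:1]1[CH:3]=[CH:6][CH2:7]1>>N#CC(=O)/[N:1]=[CH:3]/[CH:6]=[CH2:7]`. The left side holds a ring of four atoms. Its nitrogen, N1, carries a carbonyl group, and that carbonyl carbon carries a cyano group. C3 sits next to N1 and is drawn double to C6, while C7 is a methylene end bonded to N1 and to C6. On the right, N1-C7 breaks, so the ring is gone. N1-C3 rises to a double bond, C6-C7 rises to a double bond, and C3-C6 drops to a single bond. The step drawn here, read from left to right, is a ring opening of N-acyl-2-azetines to N-acyl-1-azadienes.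

Two things are open. How high does the saddle point of this step stand, and how does the quoted height depend on the kind of energy we count? And where does the step end, relative to its start?

We need an agreed way of counting first. Unless something else is named, an energy here is an electronic energy at ωB97M-V/def2-TZVP on geometries from B3LYP-D3(BJ)/def2-SVP in the gas phase and a barrier is counted from the reactant at its lowest located minimum. On that footing, the calculation gives a 36.8 kcal/mol barrier at ωB97M-V/def2-TZVP//B3LYP-D3(BJ)/def2-SVP in the gas phase, in electronic energy, above the reactant at its lowest located minimum. Now we go through the other kinds of energy, one by one. Zero-point energy is the vibrational energy that a molecule keeps even in its lowest state. With that term included, the step has a 34.9 kcal/mol barrier at ωB97M-V/def2-TZVP//B3LYP-D3(BJ)/def2-SVP in the gas phase, in electronic energy with zero-point energy, above the reactant at its lowest located minimum. Enthalpy comes next, and here the step shows a 34.9 kcal/mol barrier at ωB97M-V/def2-TZVP//B3LYP-D3(BJ)/def2-SVP in the gas phase, in enthalpy, above the reactant at its lowest located minimum. Free energy in the harmonic treatment brings a 34.9 kcal/mol barrier at ωB97M-V/def2-TZVP//B3LYP-D3(BJ)/def2-SVP in the gas phase, in free energy (harmonic, 1 atm), above the reactant at its lowest located minimum. The low modes can be treated differently, and that version gives a 34.9 kcal/mol barrier at ωB97M-V/def2-TZVP//B3LYP-D3(BJ)/def2-SVP in the gas phase, in free energy (low modes after Grimme, 1 atm), above the reactant at its lowest located minimum. The standard state is the final choice. At the other standard state, the harmonic version comes to a 34.9 kcal/mol barrier at ωB97M-V/def2-TZVP//B3LYP-D3(BJ)/def2-SVP in the gas phase, in free energy (harmonic, 1 M), above the reactant at its lowest located minimum. The version with the treated low modes comes to a 34.9 kcal/mol barrier at ωB97M-V/def2-TZVP//B3LYP-D3(BJ)/def2-SVP in the gas phase, in free energy (low modes after Grimme, 1 M), above the reactant at its lowest located minimum. Set beside the bare electronic energy, the barrier, counted from the reactant at its lowest located minimum, falls by 1.9 kcal/mol when free energy (low modes after Grimme, 1 M) takes the place of electronic energy at B3LYP-D3(BJ)/def2-SVP in the gas phase.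

Now the end of the path. The step has a reaction energy of -6.3 kcal/mol at ωB97M-V/def2-TZVP//B3LYP-D3(BJ)/def2-SVP in the gas phase, in electronic energy, between the minima at the two ends of the path. The same step has a reaction energy of -6.8 kcal/mol at B3LYP-D3(BJ)/def2-SVP in the gas phase, in electronic energy, between the minima at the two ends of the path.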